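What happens to the bonds in this step, and how high is its barrier?

Start from what is drawn, and look at the groups on and next to the reacting atoms: `CO[B:8](OC)[CH2:1][CH:3]=[CH2:7].FC(F)C[CH:6]=[O:5]>>CO[B:8](OC)[O:5][C@@H:6](CC(F)F)[CH2:7][CH:3]=[CH2:1]`. The step drawn here, read from left to right, is an allylboration of an aldehyde.

In the left-hand molecule, boron B8 carries two methoxy groups and a three-carbon chain. That chain is joined to boron through the methylene carbon C1. C1 is bonded to C3, and C3 is double-bonded to the terminal methylene carbon C7. In the aldehyde, the carbonyl carbon C6 carries one hydrogen and a methylene group, and that methylene group bears a difluoromethyl group. The two fluorine atoms therefore share one carbon, two bonds away from C6. O5 is the carbonyl oxygen, double-bonded to C6 and bearing nothing else.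

Now the changes between these labelled atoms. Two new bonds form: C7-C6 joins the end of the chain remote from boron to the carbonyl carbon, and B8-O5 joins boron to the carbonyl oxygen. One bond breaks: C1-B8 is lost. The other three changes lie along the chain and the carbonyl group: C3-C1 rises to a double bond, C7-C3 drops to a single bond, and O5-C6 drops to a single bond. In the calculation, the reacting atoms B8, O5, C6, C7, C3 and C1 form a ring of six atoms at the saddle point, in the shape of a boat. New in the product are a stereocentre at C6, which now bears O5 and C7, a boron that bears three oxygens, and a terminal double bond between C3 and C1.

The geometries come from B3LYP-D3(BJ)/def2-SVP; the barriers, electronic energies in the gas phase, count from the separated molecules. This step's barrier reads 6.3 kcal/mol at B3LYP-D3(BJ)/def2-SVP and 12.3 kcal/mol at B3LYP-D3(BJ)/def2-TZVP, a move by +6.0 kcal/mol. That move has a median of +6.8 kcal/mol in its class (70 steps computed alike) and runs from +5.6 kcal/mol to +8.1 kcal/mol in eight of ten: this step lies inside that span. What to allow for on a next step of this class computed alike: 1.3 kcal/mol around the barrier at B3LYP-D3(BJ)/def2-SVP with the class's median added, as in eight of ten or more of these steps. On this step itself 6.3 kcal/mol with the median added gives 13.1 kcal/mol, 0.8 kcal/mol from the 12.3 kcal/mol at B3LYP-D3(BJ)/def2-TZVP: within that allowance; with nothing added the two barriers lie 6.0 kcal/mol apart; this step is itself among the 70 steps counted.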